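The ring to look at has five atoms, and the scheme shows all of them: `CC(=O)[CH:1]=[N+:6]=[N-:5].C/[N:3]=[CH:9]/CC(F)F>>CC(=O)[C@@H:1]1[N:6]=[N:5][N:3](C)[C@H:9]1CC(F)F`. Three of them, C1, N6 and N5, belong to the diazo compound, where C1 carries the acetyl group and N5 is the end of the chain. The other two, N3 and C9, belong to the imine, where N3 carries a methyl group and C9 the difluoroethyl group. As drawn, from left to right, this step is a 1,3-dipolar cycloaddition of a diazo compound to an imine. Reading across the arrow, two bonds form: C1-C9 closes one side of the ring and N5-N3 closes the other. C1-N6 drops to a single bond, and so does C9-N3. Every atom of both molecules stays in the product, a ring with three nitrogens in a row, and the plus and minus charges drawn on N6 and N5 are gone. C1 and C9 are stereocentres in that ring as drawn. At the saddle point the carbonyl group on C1 is s-cis, its oxygen on the same side of its bond to C1 as the double bond C1-N6.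

What does it cost to bring the two molecules to that saddle point? What happens to that figure when the same structures are handed to other methods? And where does the path end?

The level is ωB97M-V/def2-TZVP//B3LYP-D3(BJ)/def2-SVP in the gas phase and the energies are given in electronic energy, unless something else is named; a barrier is counted from the separated molecules. For this pair of molecules the calculation finds a barrier of 22.6 kcal/mol in electronic energy above the separated molecules at ωB97M-V/def2-TZVP//B3LYP-D3(BJ)/def2-SVP in the gas phase. That is one figure for one saddle point, and the very same structures carry others. Anyone quoting this barrier has a choice of numbers: keeping the structures of the saddle point and of the minima on both sides as B3LYP-D3(BJ)/def2-SVP gave them, the barrier in electronic energy above the separated molecules in the gas phase is 18.4 kcal/mol at B3LYP-D3(BJ)/def2-SVP, 21.1 kcal/mol at PBE0-D3(BJ)/def2-TZVP, 25.3 kcal/mol at ωB97X-D/def2-TZVP and 22.6 kcal/mol at ωB97M-V/def2-TZVP. The method that made the geometries serves here as the yardstick for the others. Set against B3LYP-D3(BJ)/def2-SVP, PBE0-D3(BJ)/def2-TZVP//B3LYP-D3(BJ)/def2-SVP raises the barrier, counted from the separated molecules, by 2.7 kcal/mol, both in electronic energy in the gas phase. Set against B3LYP-D3(BJ)/def2-SVP, ωB97X-D/def2-TZVP//B3LYP-D3(BJ)/def2-SVP raises the barrier, counted from the separated molecules, by 6.9 kcal/mol, both in electronic energy in the gas phase.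

That leaves the other end of the path, the ring product. The step shows a reaction energy in electronic energy between the minima at the two ends of the path at B3LYP-D3(BJ)/def2-SVP in the gas phase that comes to -12.2 kcal/mol. It also shows a reaction energy in electronic energy between the minima at the two ends of the path at ωB97M-V/def2-TZVP//B3LYP-D3(BJ)/def2-SVP in the gas phase that comes to -15.2 kcal/mol.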